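When `CSO` adds across the triple bond of `C#CC`, which carbon takes the sulfur, and what barrier goes with each choice?

Start with what the two paths have in common. Both begin from the same pair of molecules, drawn here with labels: `C[C:2]#[CH:5]` and `C[S:4][OH:1]`. The sulfur S4 holds a methyl group and the oxygen O1, and O1 holds the hydrogen H1. In the alkyne, C2 carries a methyl group, C5 carries a hydrogen of its own, and the triple bond joins the two. Whichever way the addition goes, O1-H1 breaks, H1 moves to one of the two alkyne carbons, and S4 forms a new bond to the other one. The oxygen stays on sulfur in both products, now in a sulfur-oxygen double bond, and a double bond remains between C2 and C5. Each path is one reaction step, with one transition state.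

The fork lies in which carbon receives which atom. On one path S4 goes to C2, the carbon with the methyl group, and H1 goes to the terminal carbon C5: `C[C:2]#[CH:5].C[S:4][OH:1]>>C[C:2](=[CH2:5])[S@:4](C)=[O:1]`. Here C2-S4 forms, C5-H1 forms, and the product is `[CH2:5]=[C:2](C)[S@:4](C)=[O:1]`, with C5 as a methylene end. On the other path the roles are swapped: `C[C:2]#[CH:5].C[S:4][OH:1]>>C/[CH:2]=[CH:5]/[S@:4](C)=[O:1]`. Here C5-S4 forms, C2-H1 forms, and the product is `C/C=C/[S@](C)=O`. Both products hold the same atoms. That leaves three questions open. How far have the bonds come at each transition state? What barrier does each path have? And in what do the two saddle points differ?

Before we look at the saddle points, a word on terms: by bond order is meant the Wiberg bond order in the IAO basis, by charge the IAO charge, at B3LYP-D3(BJ)/def2-SVP.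

Take the path with sulfur on C2. The three changing bonds are the place to look, and the optimised structure has C5-H1 at 1.44 Å and C2-S4 at 2.39 Å and O1-H1 at 1.17 Å at the transition state of the sulfur at more substituted carbon path. How does the moving hydrogen stand between its old partner and its new one? At the transition state of the sulfur at more substituted carbon path, O1-H1 and C5-H1 are about equally far along.

Now the path with sulfur on C5, where the same three questions of distance apply to the swapped atoms. Its optimised structure has C2-H1 at 1.46 Å and C5-S4 at 2.34 Å and O1-H1 at 1.16 Å at the transition state of the sulfur at less substituted carbon path. And the moving hydrogen here? O1-H1 and C2-H1 are about equally far along at the transition state of the sulfur at less substituted carbon path. Where do the two saddle points stand on the way from reactants to products? In the calculation, the transition state is central in both paths.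

Energies come in here, and the level is ωB97M-V/def2-TZVP//B3LYP-D3(BJ)/def2-SVP in the gas phase and the energies are given in electronic energy, unless something else is named; a barrier is counted from the separated molecules. For the two barriers, from the sulfur at less substituted carbon path to the sulfur at more substituted carbon path the barrier in electronic energy above the separated molecules at ωB97M-V/def2-TZVP//B3LYP-D3(BJ)/def2-SVP in the gas phase goes down by 3.1 kcal/mol, from 16.9 kcal/mol to 13.8 kcal/mol. On the fork itself, the sulfur at more substituted carbon path is favoured over the sulfur at less substituted carbon path, of the paths computed.

Do the two products stand apart in energy? The reaction energy in electronic energy between the separate, relaxed molecules of the two sides at ωB97M-V/def2-TZVP//B3LYP-D3(BJ)/def2-SVP in the gas phase on the sulfur at less substituted carbon path, -29.8 kcal/mol, and that on the sulfur at more substituted carbon path, -30.0 kcal/mol, are about the same.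

Where, then, do the two saddle points part ways? The two paths are about the same in the O1-H1 distance, the charge on O1 and the charge on H1, all at the transition state. The two alkyne carbons are the next place to look. With sulfur on C2, the saddle point has a charge of -0.36 e on C5 at the transition state of the sulfur at more substituted carbon path and a charge of -0.01 e on C2. With sulfur on C5, the saddle point has a charge of -0.16 e on C2 at the transition state of the sulfur at less substituted carbon path and a charge of -0.23 e on C5. And on the sulfur atom itself, the charge on S4 at the transition state of the sulfur at less substituted carbon path, 0.63 e, is more positive than that at the transition state of the sulfur at more substituted carbon path, 0.60 e.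

One last comparison of barriers belongs beside the gap you have already seen: the barrier in electronic energy above the separated molecules at B3LYP-D3(BJ)/def2-SVP in the gas phase on the sulfur at more substituted carbon path, 8.0 kcal/mol, is lower than that on the sulfur at less substituted carbon path, 11.3 kcal/mol.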